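Look at what sits on the reacting atoms in `C/[N:2]=[N+:6](\C)[N-:1]C.c1csc([C:4]#[CH:9])c1>>C[N:2]1[N:6](C)[N:1](C)[C:4](c2cccs2)=[CH:9]1`. On the left stands a chain of three nitrogens, and each of them carries one methyl group. N2 is drawn double-bonded to N6, N6 carries the plus charge, and N1 at the other end of the chain carries the minus charge. The partner is a terminal alkyne: C4 carries the thiophene ring, attached through the ring carbon next to sulfur, and C9 carries just a hydrogen. The two ends of the alkyne differ, and the two ends of the nitrogen chain each bear a methyl group.

The drawing says what has to happen. Two bonds form, N2-C9 and N1-C4. The N2-N6 bond drops to a single bond, and the triple bond C9-C4 is a double bond in the product. The product is an uncharged five-membered ring, with the thiophene on C4 and the hydrogen on C9.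

The step drawn here, read from left to right, is a 1,3-dipolar cycloaddition of an azimine to an alkyne.

A synthetic chemist who meets one barrier in a paper wants to know what stands behind it. How high is the barrier for this step, and how much does the number depend on the level it is taken at? The saddle point, where the reacting atoms form a ring of five atoms, and the minima on both sides were optimised at B3LYP-D3(BJ)/def2-SVP. Each other level is a single point on those geometries.

One convention for all that comes next: barriers are counted from the separated molecules; unless something else is named they are given in electronic energy, in the gas phase, at B3LYP-D3(BJ)/def2-SVP. The calculation gives an 18.6 kcal/mol barrier in electronic energy above the separated molecules at B3LYP-D3(BJ)/def2-SVP in the gas phase. The first single point shows a 22.2 kcal/mol barrier in electronic energy above the separated molecules at B3LYP-D3(BJ)/def2-TZVP//B3LYP-D3(BJ)/def2-SVP in the gas phase. The second yields a 20.6 kcal/mol barrier in electronic energy above the separated molecules at PBE0-D3(BJ)/def2-TZVP//B3LYP-D3(BJ)/def2-SVP in the gas phase. A third comes with a 22.8 kcal/mol barrier in electronic energy above the separated molecules at M06-2X/6-311+G(d,p)//B3LYP-D3(BJ)/def2-SVP in the gas phase. The fourth delivers a 24.7 kcal/mol barrier in electronic energy above the separated molecules at M06-2X/def2-TZVP//B3LYP-D3(BJ)/def2-SVP in the gas phase.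

Now the whole step, from the starting molecules to the five-membered ring. The calculation reaches a reaction energy in electronic energy between the separate, relaxed molecules of the two sides at B3LYP-D3(BJ)/def2-SVP in the gas phase that comes to -55.2 kcal/mol. For the first single point the entry is a reaction energy in electronic energy between the separate, relaxed molecules of the two sides at B3LYP-D3(BJ)/def2-TZVP//B3LYP-D3(BJ)/def2-SVP in the gas phase that comes to -46.8 kcal/mol. The second brings a reaction energy in electronic energy between the separate, relaxed molecules of the two sides at PBE0-D3(BJ)/def2-TZVP//B3LYP-D3(BJ)/def2-SVP in the gas phase that comes to -55.9 kcal/mol. The third has a reaction energy in electronic energy between the separate, relaxed molecules of the two sides at M06-2X/6-311+G(d,p)//B3LYP-D3(BJ)/def2-SVP in the gas phase that comes to -54.7 kcal/mol. The fourth ends with a reaction energy in electronic energy between the separate, relaxed molecules of the two sides at M06-2X/def2-TZVP//B3LYP-D3(BJ)/def2-SVP in the gas phase that comes to -52.3 kcal/mol.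

How large is the gap between the geometry's own level and each of the others, barrier by barrier? Start with the first single point: set against B3LYP-D3(BJ)/def2-SVP, B3LYP-D3(BJ)/def2-TZVP//B3LYP-D3(BJ)/def2-SVP raises the barrier, counted from the separated molecules, by 3.6 kcal/mol, both in electronic energy in the gas phase. For the second, set against B3LYP-D3(BJ)/def2-SVP, PBE0-D3(BJ)/def2-TZVP//B3LYP-D3(BJ)/def2-SVP raises the barrier, counted from the separated molecules, by 2.0 kcal/mol, both in electronic energy in the gas phase. For the third, set against B3LYP-D3(BJ)/def2-SVP, M06-2X/6-311+G(d,p)//B3LYP-D3(BJ)/def2-SVP raises the barrier, counted from the separated molecules, by 4.2 kcal/mol, both in electronic energy in the gas phase. For the fourth, set against B3LYP-D3(BJ)/def2-SVP, M06-2X/def2-TZVP//B3LYP-D3(BJ)/def2-SVP raises the barrier, counted from the separated molecules, by 6.1 kcal/mol, both in electronic energy in the gas phase.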